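At the reactant end of the path, every bond stands as drawn in `C=C/C(=C\C(C)=C=O)C(F)(F)F`: an open carbon chain with a ketene at one terminus and a methylene at the other. The reaction as drawn is `C[C:7](/[CH:3]=[C:5](/C(F)(F)F)[CH:1]=[CH2:4])=[C:2]=O>>C[C:7]1=[CH:3][C:5](C(F)(F)F)=[CH:1][CH2:4][C:2]1=O`. As drawn, from left to right, this step is a six-electron ring closure of a dienylketene to a cyclohexa-2,4-dienone.

Read the chain atom by atom. C2 is the ketene carbon; it holds the oxygen and is double-bonded to C7. C7 carries a methyl group and is joined to C3. C3 is double-bonded to C5, and C5 carries the trifluoromethyl group. C5 is joined to C1, and C1 is double-bonded to the methylene end C4.

The drawn product holds a six-membered ring. C2-C4 is the new bond, and it closes that ring. The drawing also asks for a shift of the double bonds around it: C7-C3 rises to a double bond, and C5-C1 rises to a double bond. C2-C7 drops to a single bond, C3-C5 drops to a single bond, and C1-C4 drops to a single bond. C2 ends as the ketone carbon, with its oxygen still attached, and C4 ends as a ring methylene.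

Now to the energies and the bonds. Energies are given in electronic energy at B3LYP-D3(BJ)/def2-SVP in the gas phase, unless something else is named, and a barrier is counted from the minimum at the reactant end of the path. Also, by bond order is meant the Wiberg bond order in the IAO basis, by charge the IAO charge. Where do C2 and C4 stand relative to each other, and at what energy? 1% into the stretch of the path in which the bonds change, the electronic energy at B3LYP-D3(BJ)/def2-SVP in the gas phase stands at 3.0 kcal/mol above the minimum at the reactant end of the path; C2-C4 is 2.61 Å long (bond order 0.07).

Where does the transition state lie? The transition state lies at 39% of the stretch of the path in which the bonds change.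

How high is that saddle point? The computed profile has a 6.5 kcal/mol barrier in electronic energy above the minimum at the reactant end of the path at B3LYP-D3(BJ)/def2-SVP in the gas phase. Beside it stands a 9.9 kcal/mol barrier in electronic energy above the minimum at the reactant end of the path at ωB97M-V/def2-TZVP//B3LYP-D3(BJ)/def2-SVP in the gas phase.

How far has the bond change come at the transition state? Judged by how far the bond change has come at the transition state, 26% (under 40% early, over 60% late), the transition state is early; the per cent of the stretch says where it lies on the way, which is another measure. The path has a single stage.

Which point of the stretch marks the midway mark of the change in C2-C4? C2-C4 reaches half of its change at 56% of the stretch of the path in which the bonds change.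

C2-C4 is again the bond to look at, the one that closes the ring. 98% into the stretch of the path in which the bonds change, the electronic energy at B3LYP-D3(BJ)/def2-SVP in the gas phase stands at 22.3 kcal/mol below the minimum at the reactant end of the path; C2-C4 is 1.62 Å long (bond order 0.92). At 98% of that stretch the path is not yet at its end: the energy there lies 10.6 kcal/mol above the minimum at the product end of the path. The calculation gives a -32.9 kcal/mol reaction energy in electronic energy between the minima at the two ends of the path at B3LYP-D3(BJ)/def2-SVP in the gas phase.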